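`N#CC[C:8](CC#N)=[CH:7][CH2:9][N:1]=[N+:4]=[N-:2]>>N#CC[C:8](CC#N)([CH:7]=[CH2:9])[N:2]=[N+:4]=[N-:1]`

`N#C[C:8](C#N)=[CH:7][CH2:9][N:1]=[N+:4]=[N-:2]>>N#C[C:8](C#N)([CH:7]=[CH2:9])[N:2]=[N+:4]=[N-:1]`

Read from left to right, both reactions drawn here are of one class: each is a [3,3]-sigmatropic shift of an allylic azide (Winstein rearrangement).

The single change between the two starting azides is the pair of groups on C8: the cyanomethyl member has two cyanomethyl groups there, the cyano member two cyano groups. In the cyanomethyl member a methylene carbon stands between C8 and each cyano group; in the cyano member each cyano carbon is bonded straight to C8. The rest of the drawing is the same in both. Each molecule has a three-carbon chain: C8 is double-bonded to C7, C7 is bonded to C9, a methylene carbon, and C9 carries the azide through N1, with N4 in the middle and N2 at the free end. In both reactions a new bond N2-C8 forms and N1-C9 breaks. C9-C7 rises to a double bond and C7-C8 drops to a single bond. The changed groups sit right on a reacting atom: C8 is the carbon that takes on the new bond to nitrogen, two atoms along the chain from C9. Each product is an azide on C8, bound through N2, with N1 at the free end. C8 there also holds the same two groups and a vinyl group made of C7 and C9.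

All barriers here are electronic energies in the gas phase; the two barriers have the same kind of zero: the reactant at its lowest located minimum; no lower barrier is named where the two lie within 1.0 kcal/mol; both levels use one set of geometries, optimised at B3LYP-D3(BJ)/def2-SVP.

At M06-2X/def2-TZVP the barrier is 27.8 kcal/mol for the cyanomethyl member and 36.3 kcal/mol for the cyano member; the cyanomethyl member's is the lower by 8.5 kcal/mol.

The cyanomethyl member's barrier stands at 27.2 kcal/mol and the cyano member's at 35.2 kcal/mol at ωB97M-V/def2-TZVP; the cyanomethyl member's is the lower by 8.0 kcal/mol.

With the change of level the cyanomethyl member's barrier moves by -0.6 kcal/mol and the cyano member's by -1.1 kcal/mol; taken as the cyano member's barrier less the cyanomethyl member's, the gap is +8.5 kcal/mol at M06-2X/def2-TZVP and +8.0 kcal/mol at ωB97M-V/def2-TZVP, a move of 0.5 kcal/mol.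

Among 107 counted pairs that 83 reactions of the class form, the sizes of the moves have these medians: 0.9 kcal/mol for a barrier, 0.3 kcal/mol for a gap; for eight of ten gaps the move is 0.4 kcal/mol or less; the order that is called at M06-2X/def2-TZVP, in 89 pairs, stands at ωB97M-V/def2-TZVP in 89, is turned round in none and is too close to call in none; this pair is among those counted.

Where a further pair of the class comes in, the estimate of the gap at ωB97M-V/def2-TZVP is the gap at M06-2X/def2-TZVP, to within 0.4 kcal/mol in eight cases of ten; the barriers themselves move at least twice as far: 0.9 kcal/mol in the median against 0.3 kcal/mol; the 0.4 kcal/mol comes from the spread of the gaps' moves and says nothing of the error of either level.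

Here the gap moves by 0.5 kcal/mol, which is beyond the allowance of 0.4 kcal/mol; the order of the two holds, with the cyanomethyl member the lower at M06-2X/def2-TZVP as at ωB97M-V/def2-TZVP.

How often such an estimate holds was counted on some computed cases of the class; for further cases it may hold less often.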